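Start with the groups on the reacting atoms in `c1ccc(/[CH:8]=[CH:3]/[CH2:9][N:1]=[N+:4]=[N-:2])nc1>>c1ccc([C@@H:8]([N:2]=[N+:4]=[N-:1])[CH:3]=[CH2:9])nc1`. C8 is a vinylic carbon with one hydrogen, and you can see that it carries a pyridine ring, attached at the ring carbon next to the ring nitrogen. C3, also with one hydrogen, is its partner in the trans double bond C3-C8. C9 is a methylene carbon bonded to C3, and it holds the azide group through N1. Along that azide the chain runs N1, N4, N2, with the formal plus charge on N4 and the formal minus charge on N2. As drawn, from left to right, this step is a [3,3]-sigmatropic shift of an allylic azide (Winstein rearrangement). Which bonds change between the labelled atoms? N1-C9 breaks and N2-C8 forms. C3-C8 drops to a single bond, and C9-C3 rises to a double bond. What is new in the product? C8 bears N2 beside the pyridine ring and its hydrogen, and it is a stereocentre as drawn. C9 is a terminal methylene. N1 is the terminal nitrogen of the azide and bears the formal minus charge. Measured from the reactant at its lowest located minimum, the two barriers share one level, B3LYP-D3(BJ)/def2-SVP in the gas phase, which also gave geometries and harmonic frequencies; in this class one molecule passes through the saddle point. Vibrations keep half a quantum each even at absolute zero: the zero-point energy; its change on the way to the saddle point goes into the barrier. The electronic barrier of this step, 25.4 kcal/mol, becomes 24.1 kcal/mol with zero-point energy: the correction amounts to -1.3 kcal/mol. 71 steps counted for the class: a median correction of -1.4 kcal/mol, four in five between -1.6 kcal/mol and -1.1 kcal/mol; this step's correction lies inside that range. For a further step of the class: its electronic barrier less 1.4 kcal/mol, margin 0.3 kcal/mol: enough in at least four of five counted steps. Applied here the rule yields 24.0 kcal/mol, the calculation 24.1 kcal/mol; that leaves 0.1 kcal/mol, which is inside the margin.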